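Reading the labels in `CC(=O)N(C)[C:3]1=[C:7](C(F)(F)F)[C@@H:5]2CC[C@H:1]1[C:4]2=[O:6]>>CC(=O)N(C)[C:3]1=[CH:1]CC[CH:5]=[C:7]1C(F)(F)F.[C-:4]#[O+:6]`, the bonds to break are C5-C4 and C1-C4. As drawn, from left to right, this step is a cheletropic loss of carbon monoxide from a cyclic ketone to a diene.

On the left stands one bicyclic ketone. Its six-membered ring runs from C1 through C3, C7 and C5, then through two methylene carbons back to C1. The carbonyl carbon C4 spans this ring as a one-atom bridge between C1 and C5, and O6 is its oxygen. C1 and C5 are the bridgeheads; each carries one hydrogen and each is drawn with a defined configuration. The ring's double bond is C7-C3. C3 carries an amide nitrogen, which bears a methyl group and an acetyl group, and C7 carries the trifluoromethyl group. The two breaking bonds therefore differ in their surroundings: C1 is bonded to the nitrogen-bearing C3, and C5 is bonded to the trifluoromethyl-bearing C7.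

On the right stand two molecules. One is a cyclohexadiene built on the same six ring atoms, and C1 and C5 are now drawn as plain alkene carbons with no configuration marked. The other is carbon monoxide, made of C4 and O6, with a triple bond, a formal negative charge on C4 and a formal positive charge on O6. C3-C1 rises to a double bond, and C5-C7 rises to a double bond. C7-C3 drops to a single bond. C4-O6 is drawn double on the left and triple on the right. No two atoms that are apart on the left are newly joined on the right.

Each reaction energy is taken between the separate, relaxed molecules of the two sides; one set of geometries, optimised at B3LYP-D3(BJ)/def2-SVP, serves both levels; the energies are electronic, in the gas phase. At M06-2X/def2-TZVP this step's reaction energy is 8.6 kcal/mol; at ωB97M-V/def2-TZVP it is 10.5 kcal/mol: the reaction energy shifts by +1.9 kcal/mol. Over 454 counted steps of this class, the median shift is +1.8 kcal/mol and eight of ten fall between +1.0 kcal/mol and +2.6 kcal/mol; this step, one of those counted, lies inside that span. Given a further step of the class, the class's rule gives its reaction energy at ωB97M-V/def2-TZVP as the one at M06-2X/def2-TZVP plus 1.8 kcal/mol, usually to within 0.8 kcal/mol, as far as that span reaches from the median; that margin is on the change of level alone. On this step: 8.6 kcal/mol plus 1.8 kcal/mol gives 10.4 kcal/mol; the calculation at ωB97M-V/def2-TZVP has 10.5 kcal/mol; the difference, 0.1 kcal/mol, is inside the margin.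

How often such an estimate holds was counted on some computed cases of the class; for further cases it may hold less often.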